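`c1cccc(c1)C(N(c1c(cc(C(O)=O)c(NC(c2ccccc2)=O)[c:9]1)C(O)=O)C[CH:1]=[CH2:5])=O`

Two bonds are at stake, C5-C9 and C5-C1, in the step `c1cccc(c1)C(N(c1c(cc(C(O)=O)c(NC(c2ccccc2)=O)[c:9]1)C(O)=O)C[CH:1]=[CH2:5])=O>>c1(C(=O)O)cc(C(=O)O)c2[c:9](c1NC(c1ccccc1)=O)[CH2:5][CH:1]CN2C(c1ccccc1)=O`. C5-C9 is the new bond, and it closes the ring. C5-C1 is a double bond in the reactant and becomes single in the product. No bond is drawn as breaking. As drawn, the step is a closure of a six-membered ring by an aryl radical at an allyl group.

C9 bears the unpaired electron in the reactant. Its two ring neighbours carry the benzoylamino group and the nitrogen that holds both the benzoyl group and the allyl group. The remaining ring positions hold two carboxylic acid groups and one hydrogen. C5 is the terminal methylene of the allyl group, and C1 is the inner carbon, bonded to the methylene on nitrogen. In the product, C5 is a methylene bonded to both C9 and C1, and the unpaired electron stands on C1.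

How far apart are C5 and C9 in the transition structure, and how long is C5-C1 in that structure? The calculation gives C5-C9 at 2.33 Å at the transition state and C5-C1 measuring 1.34 Å in the transition structure. Beside these stands C5-C1 measuring 1.32 Å at the reactant end. The closed ring has C5-C9 measuring 1.51 Å at the end of the path and C5-C1 measuring 1.49 Å at the end of the path.

What does this ring closure cost in energy? For the answer, barriers start from the minimum at the start of the path, in gas-phase free energy (low modes after Grimme, 298 K, 1 atm). The neural network potential OrbMol v2 supplied coordinates and energies. The computed climb comes out as a barrier of 7.5 kcal/mol. And where does the step finish in energy? The calculation places it at a reaction energy of -32.8 kcal/mol from start to end of the path. The barrier is that of a single starting conformer. The potential was built to copy ωB97M-V in def2-TZVPD.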